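I start at the reactant end of the path, where every bond still stands as drawn. The reaction is `C[C:9](=[NH2+])[N:1]([NH-:8])[CH3:7]>>[H]/[N:8]=[N:1]\[C:9](C)(N)[CH3:7]`.

I read the left side. C9 carries a methyl group, a double bond to a positively charged nitrogen, and a single bond to N1. N1 carries the methyl carbon C7 and the nitrogen N8. N8 has one hydrogen and the negative charge. So the reactant holds two opposite formal charges on one neutral molecule.

Now the right side. C9 holds two methyl groups, an amino group and N1. N1 and N8 share a double bond, and the formal charges are gone. One of the two methyl groups on C9 is C7, so C7 has moved from N1 to C9. I commit to that reading.

Now the bond list. C7-N1 breaks. C9-C7 forms. N1-N8 rises to a double bond, and the double bond from C9 to the positively charged nitrogen drops to a single bond. That makes one bond formed and one broken. C7 and C9 are both bonded to N1 in the reactant, so the shift runs between two neighbours of one atom. C9 goes from three neighbours to four, and N1 goes from three neighbours to two. No hydrogen moves: N8 keeps its one, and the nitrogen on C9 keeps its two.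

The drawings end there. The height and the timing of the shift need numbers, so I fix what they mean. Barriers are counted from the minimum at the reactant end of the path; unless something else is named they are given in electronic energy, in the gas phase, at B3LYP-D3(BJ)/def2-SVP. Bond orders are Wiberg bond orders in the IAO basis.

Where does the transition state lie? The transition state lies at 36% of the stretch of the path in which the bonds change. The bonds to watch are C9-C7 and C7-N1. At 36% of the stretch of the path in which the bonds change the electronic energy at B3LYP-D3(BJ)/def2-SVP in the gas phase is 49.1 kcal/mol above the minimum at the reactant end of the path, with C9-C7 at 2.28 Å (bond order 0.27), C7-N1 at 1.98 Å (0.42).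

I take the height of this saddle point as the climb of the whole step. The calculation puts it at a 49.1 kcal/mol barrier in electronic energy above the minimum at the reactant end of the path at B3LYP-D3(BJ)/def2-SVP in the gas phase. Beside it stands a 50.4 kcal/mol barrier in electronic energy above the minimum at the reactant end of the path at ωB97M-V/def2-TZVP//B3LYP-D3(BJ)/def2-SVP in the gas phase.

Do the two bonds change together or one after the other? Along the path C7-N1 changes before C9-C7.

At what place has the breaking bond made half of its change? C7-N1 reaches half of its change at 31% of the stretch of the path in which the bonds change. And the forming bond? C9-C7 reaches half of its change at 56% of that stretch.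

Next I stay with C7, between N1 and C9. At 77% of the stretch of the path in which the bonds change the electronic energy at B3LYP-D3(BJ)/def2-SVP in the gas phase is 28.8 kcal/mol above the minimum at the reactant end of the path, with C9-C7 at 1.92 Å (bond order 0.74), C7-N1 at 2.26 Å (0.07).

At 77% of that stretch the path is not yet at its end: the energy there lies 44.7 kcal/mol above the minimum at the product end of the path. The calculation gives a reaction energy of -15.9 kcal/mol in electronic energy between the minima at the two ends of the path at B3LYP-D3(BJ)/def2-SVP in the gas phase.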